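We start from what has to change in `C[C:9](=[O:4])[O:6][C@@H:5](c1cccc(C(F)(F)F)c1)[CH3:3]>>C[C:9]([OH:4])=[O:6].FC(F)(F)c1cccc([CH:5]=[CH2:3])c1`: H3-O4 forms, H3-C3 breaks and C5-O6 breaks. The step drawn here, read from left to right, is an ester pyrolysis (syn elimination of an acid from a carboxylic or carbonic ester). Let us read the board slowly. C5 carries the benzene ring with its trifluoromethyl group, the methyl carbon C3 and the ester oxygen O6. O4 is the carbonyl oxygen on C9, and H3 is one of the methyl hydrogens on C3. The left side has one molecule and the right side has two: the acid, with the former H3 now on O4, and the alkene. C3-C5 rises to a double bond. O6-C9 rises to a double bond, and C9-O4 drops to a single bond. At the saddle point the reacting atoms form a ring of six atoms.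

We have that saddle point and the minima on both sides optimised at B3LYP-D3(BJ)/def2-SVP in gas phase, and every other level we write up is a single point on those structures. Two questions are open. How high does the saddle point stand above the ester? And how far does that height differ from one level to another?

Before any energy goes on the board, we fix the convention: unless something else is named, barriers are counted from the reactant at its lowest located minimum and given in electronic energy, in the gas phase, at B3LYP-D3(BJ)/def2-SVP. For our step, the calculation finds a 44.3 kcal/mol barrier at B3LYP-D3(BJ)/def2-SVP in the gas phase, in electronic energy, above the reactant at its lowest located minimum. For the two sides of the equation we write down a 19.4 kcal/mol reaction energy at B3LYP-D3(BJ)/def2-SVP in the gas phase, in electronic energy, between the separate, relaxed molecules of the two sides.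

Now we open a second column. B3LYP/def2-SVP keeps the basis set and leaves out the dispersion term. Our step comes out here with a 46.3 kcal/mol barrier at B3LYP/def2-SVP//B3LYP-D3(BJ)/def2-SVP in the gas phase, in electronic energy, above the reactant at its lowest located minimum. Beneath it we note a 14.4 kcal/mol reaction energy at B3LYP/def2-SVP//B3LYP-D3(BJ)/def2-SVP in the gas phase, in electronic energy, between the separate, relaxed molecules of the two sides. What share of the barrier belongs to the dispersion term? At B3LYP-D3(BJ)/def2-SVP, in electronic energy, the D3(BJ) dispersion term lowers the barrier, counted from the reactant at its lowest located minimum, by 2.0 kcal/mol.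

Does a change of basis set move the barrier? The third column is B3LYP-D3(BJ)/def2-TZVP, and it carries a 43.9 kcal/mol barrier at B3LYP-D3(BJ)/def2-TZVP//B3LYP-D3(BJ)/def2-SVP in the gas phase, in electronic energy, above the reactant at its lowest located minimum. Its entry for the two sides is a 14.7 kcal/mol reaction energy at B3LYP-D3(BJ)/def2-TZVP//B3LYP-D3(BJ)/def2-SVP in the gas phase, in electronic energy, between the separate, relaxed molecules of the two sides. In electronic energy in the gas phase, the change from B3LYP-D3(BJ)/def2-SVP to B3LYP-D3(BJ)/def2-TZVP//B3LYP-D3(BJ)/def2-SVP moves the barrier, counted from the reactant at its lowest located minimum, by 0.4 kcal/mol: the two values count as about the same.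

The final column is M06-2X/6-31G(d), and here we write a 56.2 kcal/mol barrier at M06-2X/6-31G(d)//B3LYP-D3(BJ)/def2-SVP in the gas phase, in electronic energy, above the reactant at its lowest located minimum. Under it goes a 25.1 kcal/mol reaction energy at M06-2X/6-31G(d)//B3LYP-D3(BJ)/def2-SVP in the gas phase, in electronic energy, between the separate, relaxed molecules of the two sides. In electronic energy in the gas phase, the change from B3LYP-D3(BJ)/def2-SVP to M06-2X/6-31G(d)//B3LYP-D3(BJ)/def2-SVP raises the barrier, counted from the reactant at its lowest located minimum, by 11.9 kcal/mol.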